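Let us start at the board with what we can draw: `C[CH:7]=[N+:9]=[N-:5].CC[C:2]#[C:6]C>>CC[C:2]1=[C:6](C)[N:5]=[N:9][C@H:7]1C`. On the left stands the diazo compound `C[CH:7]=[N+:9]=[N-:5]`, with a methyl group on its carbon C7 and N5 at its open end. Beside it stands the alkyne `C[C:6]#[C:2]CC`, with an ethyl group on C2 and a methyl group on C6. Two bonds form, C7-C2 and N5-C6, and a five-membered ring closes. In the ring, C7-N9 drops to a single bond and C2-C6 drops from a triple to a double bond.

Now we make one change and draw the second alkyne, `C[C:6]#[C:2]COC`. The ethyl group on C2 gives way to a methoxymethyl group, and everything else stays as it was. The change therefore sits directly on an atom that gains a bond. Both groups reach C2 through a methylene, and the ether oxygen stands one atom beyond it.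

What would we look for from the structures alone? The forecaster pictured the diazo compound as the electron-rich partner, feeding the empty orbital of the alkyne. It reasoned that the oxygen would pull electron density through the bonds. That should lower the orbital energies of the alkyne and make C2 a better acceptor. The forecaster thought the intervening methylene would weaken the effect. It expected the methoxymethyl member to have the lower barrier, and it guessed a size for the gap.

The setting, unless another is named: electronic energy, ωB97M-V/def2-TZVP//B3LYP-D3(BJ)/def2-SVP, the gas phase, with a barrier measured from the separated molecules. The blind forecast that the methoxymethyl member would have the lower barrier holds: the barrier in electronic energy above the separated molecules at ωB97M-V/def2-TZVP//B3LYP-D3(BJ)/def2-SVP in the gas phase for the methoxymethyl member, 13.4 kcal/mol, is lower than that for the ethyl member, 17.3 kcal/mol. On the size of the gap, the blind forecast of 1.2 kcal/mol for the gap by which the methoxymethyl member would lie below the other, both barriers taken in electronic energy above the separated molecules at ωB97M-V/def2-TZVP//B3LYP-D3(BJ)/def2-SVP in the gas phase, came out 2.7 kcal/mol too small. Taken from one member to the other, the barrier in electronic energy above the separated molecules at ωB97M-V/def2-TZVP//B3LYP-D3(BJ)/def2-SVP in the gas phase of the methoxymethyl member lies 3.9 kcal/mol below that of the ethyl member.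

Next we turn to the transition states, each with its ring of five reacting atoms. The group stands on C2, and the bond to ask about is C7-C2, then N5-C6. By bond order is meant the Wiberg bond order in the IAO basis, at B3LYP-D3(BJ)/def2-SVP. The two members are about the same in the C7-C2 distance, the N5-C6 distance, the mean share of their change in bond order that the two forming bonds have made and the synchronicity, all at the transition state. As for the position along the path, the transition state is early in both members.

Now we go on to the products, `CCC1=C(C)N=N[C@H]1C` and `COCC1=C(C)N=N[C@H]1C`. At this end of the step, the reaction energy in electronic energy between the separate, relaxed molecules of the two sides at ωB97M-V/def2-TZVP//B3LYP-D3(BJ)/def2-SVP in the gas phase for the methoxymethyl member, -59.5 kcal/mol, is lower than that for the ethyl member, -58.2 kcal/mol. We finish with the two barriers once more, taken where the geometries were optimised: the barrier in electronic energy above the separated molecules at B3LYP-D3(BJ)/def2-SVP in the gas phase for the ethyl member, 14.1 kcal/mol, is higher than that for the methoxymethyl member, 9.7 kcal/mol.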